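`C[C:6](C[C@H:4](C)[C:1](C)=O)=[O:3]`

Student: Which bonds around C1, C4, C6 and O3 have to be made and broken in `C[C:6](C[C@H:4](C)[C:1](C)=O)=[O:3]>>C[C@@:6]1([O:3][C:1](C)=O)C[C@@H:4]1C`, and how high is the barrier of that step?

Tutor: In this step a carbon-carbon bond forms, a carbon-oxygen bond forms, a carbon-carbon bond breaks and a carbon-oxygen double bond becomes a single bond; the steps of its class, steps that start from one molecule, taken from two public data sets and computed anew, all share this pattern of bonds between the same elements. The sorting looks at the changing bonds and at which of them share an atom, at nothing beyond in the molecule; the members hold up to 10 non-hydrogen atoms.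

Take the bonds by their labels. C4-C6 forms, C1-O3 forms, C4-C1 breaks, and C6-O3 drops to a single bond. The reactant is an open-chain diketone. O3 is the oxygen of the carbonyl group at C6, and C6 also carries a methyl group and a methylene carbon. That methylene carbon links C6 to C4, a stereocentre that carries a hydrogen, a methyl group and the other carbonyl carbon, C1. C1 carries a methyl group and its own carbonyl oxygen, which bears no label. In this step the acetyl group, C1 with its methyl group and its oxygen, passes from C4 to O3. At the saddle point C1, C4, C6 and O3 form a ring of four atoms. The product is an acetate ester: the new C4-C6 bond closes a three-membered carbon ring through the methylene carbon, and the new C1-O3 bond makes O3 the link between that ring at C6 and the ester carbonyl carbon C1.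

The geometries come from B3LYP-D3(BJ)/def2-SVP; the barriers, electronic energies in the gas phase, count from the minimum at the reactant end of the path. -1.0 kcal/mol: by so much this step's barrier moves from B3LYP/def2-SVP, 77.3 kcal/mol, to B3LYP-D3(BJ)/def2-SVP, 76.3 kcal/mol. Among the 119 steps of its class computed alike the median move is -0.1 kcal/mol; between -1.0 kcal/mol and +0.4 kcal/mol lie eight of ten: this step lies at the lower edge of that span. A small median move, -0.1 kcal/mol: the allowance is what to mind; for a next step computed alike expect the barrier at B3LYP-D3(BJ)/def2-SVP within 0.9 kcal/mol of its barrier at B3LYP/def2-SVP plus the class's median: eight of ten or more of the counted steps lay inside. With nothing added this step's barriers at B3LYP/def2-SVP and at B3LYP-D3(BJ)/def2-SVP lie 1.0 kcal/mol apart; once the median is added the distance is 0.9 kcal/mol (the sum: 77.2 kcal/mol): within the allowance. The 119 steps counted include this step.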